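The forecaster had only the drawn structures, the list of bonds that change, and the method to be used; it saw no energy, no length and no geometry from the calculation. The reaction as drawn is `Br[c:6]1[cH:5][cH:7]o[cH:9]1.COC(=O)[C:3](F)=[CH2:2]>>COC(=O)[C@:3]1(F)[C@H:9]2O[C@H:7]([CH:5]=[C:6]2Br)[CH2:2]1`. To fix the names, partner A is `Br[c:6]1[cH:5][cH:7]o[cH:9]1`, which bears C5, C6, C7 and C9, and partner B is `[CH2:2]=[C:3](F)C(=O)OC`, which bears C2 and C3. Partner A is a five-membered ring with one oxygen atom and a bromine atom on C6. Partner B is an alkene whose C3 carries a fluorine atom and the methyl ester group, while C2 is a plain methylene end. Two new bonds are drawn: C7-C2 forms and C9-C3 forms. With them a new six-membered carbon ring closes, bridged by the ring oxygen of partner A. In the drawing C5-C6 rises to a double bond, and C2-C3 drops to a single bond.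

The forecaster reasoned that the ring of partner A would have to give up its own stabilisation on the way to the adduct, and it thought that this cost would keep the barrier up. It reasoned that the ester and the fluorine would make the alkene a willing partner, and that this should pull the barrier down again. The forecaster judged the bromine atom to matter hardly at all for the reactivity of the ring. On the two new bonds, the forecaster pictured an uneven closure. It expected the bond from the methylene end to the ring to be the shorter one at the saddle point. It expected the bond from the carbon bearing fluorine and ester to be the longer one. The forecaster thought that the reaction would give back only a small amount of energy, and it reasoned that the forming bonds would on average still be long. The forecaster concluded from both points that the transition state would come early.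

Now to the optimised saddle point, where the reacting atoms form a ring of six atoms in the endo arrangement, with the ester carbonyl group s-cis to the C2-C3 double bond. On the methylene side the geometry shows C7-C2 measuring 1.97 Å at the transition state. The forecast of 2.12 Å for C7-C2 is 0.15 Å longer than the calculated value and counts as a hit. On the substituted side the same structure has C9-C3 measuring 2.29 Å. For this second distance, the forecast of 2.58 Å for C9-C3 is 0.29 Å longer than the calculated value. At the end of the path the calculation finds C7-C2 measuring 1.56 Å at the product end of the path and C9-C3 measuring 1.57 Å.

The energy comes next, and a word on conventions belongs here: what follows is electronic energy at M06-2X/def2-TZVP on geometries from B3LYP-D3(BJ)/def2-SVP in the gas phase wherever nothing else is named, with each barrier counted from the separated molecules. The reaction as a whole shows a reaction energy in electronic energy between the separate, relaxed molecules of the two sides at M06-2X/def2-TZVP//B3LYP-D3(BJ)/def2-SVP in the gas phase that comes to -13.2 kcal/mol. For the climb to the saddle point the computed result is a barrier of 19.5 kcal/mol in electronic energy above the separated molecules at M06-2X/def2-TZVP//B3LYP-D3(BJ)/def2-SVP in the gas phase. Against that number, the blind forecast of 18.5 kcal/mol for the barrier in electronic energy above the separated molecules at M06-2X/def2-TZVP//B3LYP-D3(BJ)/def2-SVP in the gas phase lies 1.0 kcal/mol under the calculated value and counts as a hit.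

What remains is where the saddle point lies along the path. A note on terms: charges are IAO charges and bond orders are Wiberg bond orders in the IAO basis, at B3LYP-D3(BJ)/def2-SVP. In these terms C7-C2 has made 54% of its change in bond order at the transition state, and C9-C3 has made 34% of its change in bond order. Averaged, the two forming bonds have made 44% of their change in bond order on average. As to position, the blind forecast that the transition state would be early does not hold: the transition state is central.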